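`C[C:2](=[CH2:5])[C:4](F)=[CH2:1].CCOC[CH:6]=[O:7]`

The fluorine sits on C4 and the methyl group on C2, the two inner carbons of the diene `[CH2:5]=[C:2](C)[C:4](=[CH2:1])F`, while C1 and C5 are its methylene ends. The aldehyde `CCOC[CH:6]=[O:7]` carries an ethoxymethyl group on its carbonyl carbon C6, next to the carbonyl oxygen O7. As drawn, with labels, the step is `C[C:2](=[CH2:5])[C:4](F)=[CH2:1].CCOC[CH:6]=[O:7]>>CCOC[C@@H:6]1[CH2:1][C:4](F)=[C:2](C)[CH2:5][O:7]1`. The step drawn here, read from left to right, is a hetero-Diels-Alder reaction of a diene with a heterodienophile. Two bonds form, C1-C6 and C5-O7, and the product `CCOC[C@@H:6]1[CH2:1][C:4](F)=[C:2](C)[CH2:5][O:7]1` has a six-membered ring holding O7. C4-C2 rises to a double bond, which bears the fluorine and the methyl group in the product. C1-C4, C2-C5 and C6-O7 each drop to a single bond. The transition state is exo, and its reacting atoms form a ring of six atoms.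

The forecaster reasoned that the methyl group on C2 would help C1 attack, which is probably mistaken, since a methyl there mainly activates C5. It thought the fluorine on C4 an inductive withdrawer and a weak pi donor. The diene should then be only modestly activated. The forecaster judged the unconjugated aldehyde a rather weak heterodienophile. Neither partner should then give the barrier much help. For the energy of the whole step, the forecaster reasoned that two pi bonds would become two sigma bonds, one of them a strong carbon-oxygen bond. It argued that converting a carbonyl pi bond would be less favorable than converting an alkene pi bond. The forecaster assumed that the fluorine on the remaining ring alkene would be reasonably well tolerated.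

Unless something else is named, barriers are counted from the separated molecules and given in electronic energy, in the gas phase, at ωB97M-V/def2-TZVP//B3LYP-D3(BJ)/def2-SVP. Bare electronic energy is the starting point, and the calculation gives a barrier of 25.4 kcal/mol above the separated molecules, in electronic energy at ωB97M-V/def2-TZVP//B3LYP-D3(BJ)/def2-SVP in the gas phase. The blind forecast of 26.0 kcal/mol for the barrier in electronic energy above the separated molecules at ωB97M-V/def2-TZVP//B3LYP-D3(BJ)/def2-SVP in the gas phase turned out 0.6 kcal/mol too high, which counts as a hit.

The next term is zero-point energy, which yields a barrier of 27.3 kcal/mol above the separated molecules, in electronic energy with zero-point energy at ωB97M-V/def2-TZVP//B3LYP-D3(BJ)/def2-SVP in the gas phase. The enthalpy of activation is the enthalpy difference between the saddle point and the separated molecules, so it contains the vibrational and thermal terms as well as the electronic energy. On the enthalpy scale the saddle point stands at a barrier of 26.6 kcal/mol above the separated molecules, in enthalpy at ωB97M-V/def2-TZVP//B3LYP-D3(BJ)/def2-SVP in the gas phase. Free energy comes next, with a barrier of 39.7 kcal/mol above the separated molecules, in free energy (harmonic, 1 atm) at ωB97M-V/def2-TZVP//B3LYP-D3(BJ)/def2-SVP in the gas phase. The treatment of the low modes brings a barrier of 40.8 kcal/mol above the separated molecules, in free energy (low modes after Grimme, 1 atm) at ωB97M-V/def2-TZVP//B3LYP-D3(BJ)/def2-SVP in the gas phase. The choice of standard state brings a barrier of 37.8 kcal/mol above the separated molecules, in free energy (harmonic, 1 M) at ωB97M-V/def2-TZVP//B3LYP-D3(BJ)/def2-SVP in the gas phase, and with both choices made the calculation has a barrier of 38.9 kcal/mol above the separated molecules, in free energy (low modes after Grimme, 1 M) at ωB97M-V/def2-TZVP//B3LYP-D3(BJ)/def2-SVP in the gas phase.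

The geometries can stay fixed while the method changes. Level after level on the same structures (the saddle point and the minima on both sides, from B3LYP-D3(BJ)/def2-SVP), the barrier in electronic energy above the separated molecules in the gas phase reads 19.1 kcal/mol at B3LYP-D3(BJ)/def2-SVP, 23.3 kcal/mol at B3LYP-D3(BJ)/def2-TZVP, 24.8 kcal/mol at M06-2X/6-311+G(d,p), 22.4 kcal/mol at ωB97X-D/def2-SVP and 25.4 kcal/mol at ωB97M-V/def2-TZVP. Each change can also be stated as a shift. In electronic energy in the gas phase, the change from B3LYP-D3(BJ)/def2-SVP to B3LYP-D3(BJ)/def2-TZVP//B3LYP-D3(BJ)/def2-SVP raises the barrier, counted from the separated molecules, by 4.2 kcal/mol. Likewise, in electronic energy in the gas phase, the change from B3LYP-D3(BJ)/def2-SVP to M06-2X/6-311+G(d,p)//B3LYP-D3(BJ)/def2-SVP raises the barrier, counted from the separated molecules, by 5.7 kcal/mol. Finally, in electronic energy in the gas phase, the change from B3LYP-D3(BJ)/def2-SVP to ωB97X-D/def2-SVP//B3LYP-D3(BJ)/def2-SVP raises the barrier, counted from the separated molecules, by 3.3 kcal/mol.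

The step delivers a reaction energy that comes to -27.2 kcal/mol between the minima at the two ends of the path, in electronic energy at ωB97M-V/def2-TZVP//B3LYP-D3(BJ)/def2-SVP in the gas phase. The geometry's own level shows a reaction energy that comes to -25.4 kcal/mol between the minima at the two ends of the path, in electronic energy at B3LYP-D3(BJ)/def2-SVP in the gas phase. The calculation adds a reaction energy that comes to -28.6 kcal/mol between the separate, relaxed molecules of the two sides, in electronic energy at ωB97M-V/def2-TZVP//B3LYP-D3(BJ)/def2-SVP in the gas phase. The blind forecast of -16.0 kcal/mol for the reaction energy in electronic energy between the separate, relaxed molecules of the two sides at ωB97M-V/def2-TZVP//B3LYP-D3(BJ)/def2-SVP in the gas phase turned out 12.6 kcal/mol too high.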